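Student: How close can someone get to the barrier and the transition state of this step from the drawn structures alone?

Tutor: Start with what the forecaster had in front of it. It could see the structures, the bonds that change, the level, the medium and what was asked, and it could see no number of the calculation. Here is the step as drawn: `C/[N+:9]([CH2-:5])=[CH:4]/C.CC(=O)OC[C:8]#[C:3]C>>CC(=O)OC[C:8]1=[C:3](C)[CH2:5][N:9](C)[C@@H:4]1C`.

As drawn, from left to right, this step is a 1,3-dipolar cycloaddition of an azomethine ylide to an alkyne.

Partner A is `[CH2-:5]/[N+:9](C)=[CH:4]\C`, which bears C4, C5 and N9, and partner B is `C[C:3]#[C:8]COC(C)=O`, which bears C3 and C8. Read it atom by atom. In partner A, N9 carries a methyl and stands between C5, a methylene end, and C4, which carries a methyl of its own. In partner B the triple bond joins C3, which carries a methyl, to C8, which carries the acetoxymethyl group. Two new bonds form, C4-C8 and C5-C3, and a five-membered ring closes through C3, C8, C4, N9 and C5. In the drawn product C8-C3 is a double bond and C4-N9 a single bond.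

Now follow the forecaster's thinking. The forecaster reasoned that partner A would sit high in energy and act as a strong nucleophile, with no electron-withdrawing group on either end. It judged partner B to be almost unactivated, since its ester group would exert only a weak inductive pull. The forecaster expected a real barrier even so, since partner B would have to bend and partner A would have to give up its delocalization. The forecaster reasoned that C5 would be the more exposed and more nucleophilic end. It expected C5-C3 to be the shorter forming bond at the saddle point, while it thought C4-C8 would stay longer between the two more hindered atoms. The forecaster concluded that both bonds would still be stretched and that the saddle point would lie midway along the path.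

Now to the calculation. What follows is electronic energy at ωB97M-V/def2-TZVP on geometries from B3LYP-D3(BJ)/def2-SVP in the gas phase, with each barrier counted from the complex of the two partners, wherever nothing else is named. For the climb, the calculation gives a barrier of 7.3 kcal/mol in electronic energy above the complex of the two partners at ωB97M-V/def2-TZVP//B3LYP-D3(BJ)/def2-SVP in the gas phase. The blind forecast of 13.0 kcal/mol for the barrier in electronic energy above the complex of the two partners at ωB97M-V/def2-TZVP//B3LYP-D3(BJ)/def2-SVP in the gas phase came out 5.7 kcal/mol too high. The step as a whole comes with a reaction energy of -79.6 kcal/mol in electronic energy between the minima at the two ends of the path at ωB97M-V/def2-TZVP//B3LYP-D3(BJ)/def2-SVP in the gas phase.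

Next, the geometry of the saddle point. The optimised structure has C4-C8 at 2.49 Å at the transition state. The forecast of 2.45 Å for C4-C8 came out 0.04 Å too short, which counts as a hit. The other new bond appears there as C5-C3 at 2.45 Å. The forecast of 2.25 Å for C5-C3 came out 0.20 Å too short. For comparison, the closed ring has C4-C8 at 1.52 Å at the product end of the path and C5-C3 at 1.51 Å.

What do the orbitals of the separate partners say? The gap from the HOMO of partner A to the LUMO of partner B at B3LYP-D3(BJ)/def2-SVP, 4.3 eV, is smaller than the gap from the HOMO of partner B to the LUMO of partner A at B3LYP-D3(BJ)/def2-SVP, 7.3 eV. Before we go on to electrons and bonds, one definition: by bond order is meant the Wiberg bond order in the IAO basis, by charge the IAO charge, at B3LYP-D3(BJ)/def2-SVP. On that count, partner A has given up 0.17 e of charge at the transition state, and partner B has taken up 0.17 e of charge at the transition state.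

Each partner also pays to take up its geometry at the saddle point: the electronic distortion energy of partner A at B3LYP-D3(BJ)/def2-SVP in the gas phase, 6.7 kcal/mol, is smaller than that of partner B, 8.7 kcal/mol. Against those costs stands an electronic interaction energy of -17.8 kcal/mol between the two distorted partners at the transition state at B3LYP-D3(BJ)/def2-SVP in the gas phase.

Now look at the bonds themselves. In the computed saddle point we find C4-C8 with a bond order of 0.20 at the transition state and C5-C3 with a bond order of 0.23. Inside partner A the structure has C4-N9 with a bond order of 1.33 and C5-N9 with a bond order of 1.32, and inside partner B it has C8-C3 with a bond order of 2.53. Along the path the bonds change in one stage. C5-C3 and C4-C8 are about equally far along at the transition state, with a synchronicity of 0.93 at the transition state. On average the two forming bonds stand at 21% of their change in bond order at the transition state. On where the saddle point sits along the path: the blind forecast that the transition state would be central does not hold: the saddle point is early.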